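In the reaction as drawn, `COC(=O)[C:3]1=[C:1](c2cccc([N+](=O)[O-])c2)[CH2:7][C:8](=[O:6])[CH2:9]1>>COC(=O)[C:3]([C:1](c1cccc([N+](=O)[O-])c1)=[CH2:7])=[CH2:9].[C-:8]#[O+:6]`, a methoxycarbonyl group sits on C3 and an aryl group on C1, the aryl ring carrying a nitro group meta to its bond to C1. A double bond joins these two carbons, and each has a methylene neighbour: C9 on C3, C7 on C1. Both methylene carbons are bonded to the carbonyl carbon C8, which carries O6, and each bears two hydrogens and no other group. Between C8 and the ester carbonyl carbon stand two atoms, C9 and C3; between C8 and the aryl ring stand C7 and C1. The reactant is a five-membered cyclic ketone with one carbon-carbon double bond in that ring, and its one further ring is the aryl ring.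

One molecule goes over into two. C7-C8 and C9-C8 break, and C8 leaves with O6 as carbon monoxide, drawn with a triple bond between the two atoms. In the organic product, the five-membered ring is gone. C7-C1 rises to a double bond, C3-C9 rises to a double bond, and C1-C3 drops to a single bond, giving an open-chain diene in which C7 and C9 are the terminal methylene carbons.

We have computed 32 reactions of this reaction's class ourselves and counted them into a card (a summary in numbers, counted over reactions of one class); as drawn, each of them is a cheletropic loss of carbon monoxide from a cyclic ketone to a diene; without exception they start from a 3-cyclopentenone with a chloro, methoxycarbonyl, methyl, phenyl or trifluoromethyl group on one double-bond carbon and an aryl or hetaryl group on the other. Among the card's reactions the group on the other double-bond carbon changes. Measured from the minimum at the reactant end of the path, every barrier here is an electronic energy at ωB97M-V/def2-TZVP//B3LYP-D3(BJ)/def2-SVP in the gas phase. Half of the card's barriers lie under 57.3 kcal/mol, half over it; the middle eight tenths reach from 55.0 kcal/mol to 58.1 kcal/mol. On its own members, one left out at a time, the card's estimate errs by 0.9 kcal/mol on the mean and stays within two kcal/mol for 81% of them. Made without this reaction, the estimate is 57.3 kcal/mol. Computed for this reaction itself, the barrier is 56.1 kcal/mol. Held against the range that eight in ten of the card's barriers fill, this barrier lies inside it. By 1.2 kcal/mol the estimate is too high: a miss larger than the card's mean error, 0.9 kcal/mol. Of the two breaking bonds the card counts, in each reaction, the shorter and the longer; at the saddle point, the shorter breaking bond (C9-C8 here) measures 2.07 Å to 2.12 Å in eight of ten of the card's reactions, 2.09 Å by the card's estimate and 2.08 Å in the calculation; the longer breaking bond (C7-C8 here) measures 2.13 Å to 2.19 Å in eight of ten of the card's reactions, 2.16 Å by the card's estimate and 2.19 Å in the calculation.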